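What do the drawn structures tell, taken alone? One partner, `[CH2:4]=[N+:9]=[N-:5]`, is a chain of three heavy atoms: a methylene carbon C4, a central nitrogen N9 that carries the formal positive charge, and an end nitrogen N5 that carries the formal negative charge. The other partner, `CC(=O)C1=CC(=O)[CH:3]=[CH:2]C1=O`, is a six-membered carbon ring with two ring carbonyl groups and two ring double bonds. One of these double bonds bears an acetyl group. The other, C3-C2, bears only hydrogen atoms, and each of its carbons sits next to a ring carbonyl group; the carbonyl carbon beside C2 is also the neighbour of the acetyl-bearing carbon.

In the product, `CC(=O)C1=CC(=O)[C@@H:3]2[CH2:4][N:9]=[N:5][C@@H:2]2C1=O`, C4 is tied to C3 and N5 to C2. Two bonds form, then: C4-C3 forms and N5-C2 forms. C3-C2 drops to a single bond, and C4-N9 drops to a single bond as well. The reacting atoms C4, N9, N5, C2 and C3 close a ring of five, joined to the carbon ring along the bond between C2 and C3.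

That much is drawing. What has to be known beyond it? How high is the climb? Where on the path does the transition state lie? How far has each of the two new bonds come at a given point?

Any number needs its conventions stated, and there are two. On the bonds, the bond orders are of Wiberg's kind, in the IAO basis and the charges are IAO charges. On the energies, barriers are counted from the complex of the two partners; unless something else is named they are given in electronic energy, in the gas phase, at B3LYP-D3(BJ)/def2-SVP.

Now walk the path from the reactant end, watching the two gaps, from C4 to C3 and from N5 to C2. At a point on the way up, 23% into the stretch of the path in which the bonds change, the electronic energy at B3LYP-D3(BJ)/def2-SVP in the gas phase stands at 9.5 kcal/mol above the complex of the two partners; C4-C3 is 2.44 Å long (bond order 0.15), N5-C2 is 2.55 Å long (0.10).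

Where is the top? According to the calculation, the transition state lies at 43% of the stretch of the path in which the bonds change. How does that place rank on the scale of bond change? Here judged by how far the bond changes have come, the transition state is early.

How high is it there? The path's own level returns a barrier of 13.7 kcal/mol in electronic energy above the complex of the two partners at B3LYP-D3(BJ)/def2-SVP in the gas phase. A sceptic asks for a second opinion on the same geometry, and the single-point energy yields a barrier of 14.4 kcal/mol in electronic energy above the complex of the two partners at ωB97M-V/def2-TZVP//B3LYP-D3(BJ)/def2-SVP in the gas phase.

Is there a resting place beyond the top? In the computed profile the path runs in one stage.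

When does each new bond reach its midpoint? For the carbon-carbon bond, C4-C3 is half changed at 48% of the stretch of the path in which the bonds change. For the nitrogen-carbon bond, N5-C2 is half changed at 62% of that stretch.

What remains to check is the product end, where the same two contacts are the thing to look at once again: 100% into the stretch of the path in which the bonds change, the electronic energy at B3LYP-D3(BJ)/def2-SVP in the gas phase stands at 14.5 kcal/mol below the complex of the two partners; C4-C3 is 1.57 Å long (bond order 0.94), N5-C2 is 1.63 Å long (0.87).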